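What could the forecaster see, and what was hidden from it? It saw two drawn molecules, the product, and the list of bonds that change; every length, bond order and energy of the calculation was out of its sight. The drawn structures are `CS[c:3]1o[cH:8][cH:1][cH:2]1` and `O=C[CH:6]=[CH2:7]`, and partner A is `CS[c:3]1[cH:2][cH:1][cH:8]o1`, which bears C1, C2, C3 and C8, and partner B is `[CH2:7]=[CH:6]C=O`, which bears C6 and C7. In the product `CS[C@:3]12O[C@H:8]([CH:1]=[CH:2]1)[CH2:7][C@@H:6]2C=O` two new bonds have appeared, and the ring oxygen has become a bridge of one atom. The methylthio group stands on C3, the aldehyde group on C6. C8 and C7 carry only hydrogen besides their ring or chain neighbours.

How did the reasoning go from there? The forecaster reasoned that the methylthio group would push the greatest orbital weight of its ring onto the opposite terminus, C8. It reasoned that the aldehyde group would place the greatest accepting weight on C7. The pairing of C8 with C7 was therefore expected to be the well-matched one, and that bond should be the closer contact at the saddle point. The forecaster thought that C3-C6 would join two substituted and less suitably weighted carbons, so that this distance should stay the greater of the two. For the barrier, the forecaster argued that the ring would have to give up part of its special stabilisation, which should push the barrier up. It reasoned that the two substituents would close the orbital gap and should pull the barrier down again. The forecaster concluded that the saddle point would be early, since it pictured the new bonds as still long and the ring as only starting to distort.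

What has to be known first is the geometry. At the saddle point, where the reacting atoms form a ring of six in the endo arrangement and the aldehyde carbonyl group is s-cis to the C6-C7 double bond, the optimised structure has C8-C7 measuring 1.87 Å at the transition state. On that distance, the forecast of 2.15 Å for C8-C7 was 0.28 Å too long. The other contact is found as C3-C6 measuring 2.77 Å. The forecast of 2.60 Å for C3-C6 was 0.17 Å too short. For scale, the finished bonds are C3-C6 measuring 1.59 Å at the product end of the path and C8-C7 measuring 1.56 Å.

Which of the two contacts does the motion across the saddle point belong to? The mode has a single imaginary frequency of 385i cm-1, and of the stretching of the two forming bonds in the imaginary mode, C8-C7 makes up 94%.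

Lengths alone do not tell how far bonding has come, and a definition is needed: by bond order is meant the Wiberg bond order in the IAO basis, by charge the IAO charge, at B3LYP-D3(BJ)/def2-SVP. With it, C8-C7 stands at 59% of its change in bond order at the transition state, while C3-C6 stands at 14% of its change in bond order. In the calculation, the two forming bonds have made 37% of their change in bond order on average. As to where the saddle point lies on the path, the blind forecast that the transition state would be early holds: the saddle point is early.

How high is the climb? A convention comes before any energy: energies are given in electronic energy at ωB97M-V/def2-TZVP//B3LYP-D3(BJ)/def2-SVP in the gas phase, unless something else is named, and a barrier is counted from the separated molecules. The end of the path is fixed by a reaction energy in electronic energy between the separate, relaxed molecules of the two sides at ωB97M-V/def2-TZVP//B3LYP-D3(BJ)/def2-SVP in the gas phase that comes to -14.9 kcal/mol. At the geometry's own level, the 14.3 kcal/mol of electronic energy to distort partner A, the 14.5 kcal/mol of electronic energy to distort partner B and the electronic interaction energy of -19.7 kcal/mol between them add up to the barrier of 9.1 kcal/mol in electronic energy above the separated molecules at B3LYP-D3(BJ)/def2-SVP in the gas phase. The single-point energy on that geometry yields a 15.6 kcal/mol barrier in electronic energy above the separated molecules at ωB97M-V/def2-TZVP//B3LYP-D3(BJ)/def2-SVP in the gas phase. Concerning this height, the blind forecast of 15.0 kcal/mol for the barrier in electronic energy above the separated molecules at ωB97M-V/def2-TZVP//B3LYP-D3(BJ)/def2-SVP in the gas phase was 0.6 kcal/mol too low, which counts as a hit.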